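A: Start with what is drawn: `C[C:2](/[CH:4]=[C:6](/c1ccc(C#N)cc1)[CH:9]=[CH2:3])=[C:5]=O>>C[C:2]1=[CH:4][C:6](c2ccc(C#N)cc2)=[CH:9][CH2:3][C:5]1=O`. C5 is a ketene carbon, doubly bonded to the oxygen on one side and to C2 on the other, and C2 carries a methyl group.

B: What stands next along the chain?

A: C4 carries one hydrogen and links C2 to C6. C6 bears a phenyl ring with a cyano group para to it, and it also bears C9, the inner carbon of a vinyl group whose outer carbon is the methylene end C3.

B: So six carbons in a row: C5, C2, C4, C6, C9 and C3?

A: Yes, and along them three double bonds alternate with two single bonds. The double bond between C4 and C6 is drawn with C2 and C9 on the same side, and the phenyl ring on the side opposite C2.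

B: Which bond has to form, then?

A: C5-C3 forms. That joins the two ends of the row and closes a six-membered ring, as the product `CC1=CC(c2ccc(C#N)cc2)=CCC1=O` shows.

B: And nothing breaks?

A: Nothing does: every other change along the row is one of bond order. In the product C5 is a ring ketone carbon with its oxygen still attached, C3 is a ring methylene bonded to it, and the methyl group and the phenyl ring stay on C2 and C6.

B: How high is the climb to that ring closure?

A: Each number in a solvent rests on single points at the gas-phase geometries, in electronic energy at B3LYP-D3(BJ)/def2-SVP, and is set against the gas phase; the barrier is counted from the minimum at the reactant end of the path; up to 0.5 kcal/mol counts as about the same.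

B: The calculation gives the ring closure a barrier of 6.4 kcal/mol in the gas phase.

A: Acetonitrile lowers the barrier by 0.5 kcal/mol in the conductor-like model and lowers it by 0.7 kcal/mol in SMD: the first counts as about the same as in the gas phase.

B: Toluene lowers the barrier by 0.2 kcal/mol in the conductor-like model and lowers it by 0.4 kcal/mol in SMD: both count as about the same as in the gas phase.

A: Acetonitrile and toluene leave the barrier about where the other does, 0.3 kcal/mol apart, both in the conductor-like model.

B: The charges are IAO charges.

A: The labelled atoms are the carbons C2, C3, C4, C5, C6 and C9 of the row as drawn: C5-C3 forms, C2-C4 and C6-C9 rise to double bonds, and C5-C2, C4-C6 and C9-C3 drop to single bonds.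

B: Signs aside, the labelled atoms bear 0.12 e less charge at the transition state than at the reactant end of the path. In every 100 steps computed alike whose labelled atoms bear over 0.10 e less charge, signs aside, at the transition state, acetonitrile in the conductor-like model lowers the barrier in 31, raises it in 34 and leaves it about the same in 35: this step belongs to the 35 with about the same barrier; in SMD acetonitrile lowers this step's barrier.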